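`CO[C:7](C)=[C:3]=O.CC(C)OC[CH:2]=[O:8]`

The bonds to be made and changed are C7-C2, C3-O8, C7-C3 and C2-O8, all four of them in `CO[C:7](C)=[C:3]=O.CC(C)OC[CH:2]=[O:8]>>CO[C@@:7]1(C)[C:3](=O)[O:8][C@@H:2]1COC(C)C`.

As drawn, from left to right, this step is a [2+2] cycloaddition of a ketene with a carbonyl compound to a beta-lactone.

Which molecule brings which atoms? The ketene `CO[C:7](C)=[C:3]=O` brings C7 and C3. Its cumulated chain runs from C7 through C3 to an unlabelled oxygen atom. The aldehyde `CC(C)OC[CH:2]=[O:8]` brings C2 and O8, the two atoms of its carbonyl double bond.

What happens between these four atoms? Two bonds form, and both run between the two molecules. C7-C2 forms, joining the substituted end carbon of the ketene to the aldehyde carbon. C3-O8 forms, joining the central ketene carbon to the aldehyde oxygen. C7-C3 drops to a single bond. C2-O8 drops to a single bond.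

What does C7 bear? A methoxy group and a methyl group stand directly on it, and it carries no hydrogen. Both groups stay on C7 in the product, where this atom is a quaternary carbon bonded to the methoxy oxygen, the methyl carbon, C3 and C2.

What does C3 bear? Beyond C7, it carries the unlabelled oxygen of the ketene and no other group. That oxygen stays doubly bonded to C3 in the product, as the carbonyl oxygen of the ester group.

What do the aldehyde atoms bear? C2 carries one hydrogen and a methylene group. That methylene group carries an ether oxygen, and the ether oxygen carries an isopropyl group, so the side chain next to the reacting carbon is an isopropoxymethyl group. O8 bears nothing beyond C2 in the aldehyde.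

What does the product look like? The beta-lactone `CO[C@@:7]1(C)[C:3](=O)[O:8][C@@H:2]1COC(C)C` holds a four-membered ring. Its ring atoms, in turn, are C7, C3, O8 and C2. Round that ring, C7 keeps the methoxy and methyl groups, C3 carries the carbonyl oxygen, O8 carries nothing further, and C2 keeps its hydrogen and the isopropoxymethyl group. C7 and C2 are the two stereocentres of the product as drawn.

How far a bond has come means the share that it has made of its change in Wiberg bond order between the path's two ends; energies are electronic, at B3LYP-D3(BJ)/def2-SVP, in the gas phase, counted from the complex of the two partners. This step's barrier is 23.7 kcal/mol and its reaction energy -32.2 kcal/mol. The saddle point has C7-C2 at 2.46 Å (bond order 0.24) and C3-O8 at 1.69 Å (bond order 0.50).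

At the saddle point the two forming bonds have come 36% of their way on the mean; its class, 342 steps computed alike, has a median of 34%, with eight of ten from 29% to 41%: this step lies inside that span. Cut in two at their median reaction energy, -30.7 kcal/mol, these steps part so: the more downhill half has its saddle points at a median of 32%, the other half at 36%: 4 points apart, the more downhill half the less far along, but step by step the tie is weak (a correlation of +0.33 between reaction energy and progress; under +0.50): in this class the two halves do not part clearly; this step is of the more downhill half. Three classes, computed alike and ordered by their median reaction energies, each with that median and, behind it, the median of how far the bonds have come at its saddle points: 273 steps of the kind a 1,3-dipolar cycloaddition of a nitrile imine to an alkene: -56.0 kcal/mol, 23%; this step's own class, 342 steps: -30.7 kcal/mol, 34%; 210 steps of the kind a Diels-Alder reaction of an azine with an alkene: -7.0 kcal/mol, 42%. Within 7 points of the median of this step's class: there lie eight of ten or more of its steps, and so much a next step of the class has to allow for. At the more reliable ωB97M-V/def2-TZVP the median reaction energy for the Diels-Alder reaction of an azine with an alkene would be about -13 kcal/mol in place of -7.0 kcal/mol.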